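`NC/C=[N:8]/[H].[N:6]#[N:3]`

Four atoms make up the ring in which everything changes at the saddle point: N8, H8, N3 and N6. Note to self on how to read it from the drawn structures. The imine `[H]/[N:8]=C/CN` carries H8 on N8, and the partner is dinitrogen, `[N:6]#[N:3]`, with N6 and N3 joined by a triple bond. The labelled reaction is `NC/C=[N:8]/[H].[N:6]#[N:3]>>NC/C=[N:8]\[N:6]=[N:3]/[H]`. In the product `[H]/[N:3]=[N:6]\[N:8]=C/CN` the imine nitrogen is tied to N6, and the former H8 sits on N3. Going through the bonds one by one: N6-N8 forms, N3-H8 forms, N8-H8 breaks. N6-N3 is drawn triple in the reactant and double in the product. The aminomethyl end and the carbon-nitrogen double bond of the imine are drawn with the same bond orders on both sides, so they stay outside the ring.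

The saddle point and the minima on either side of it were optimised at B3LYP-D3(BJ)/def2-SVP in the gas phase; each of the remaining levels is a single point on those geometries. Questions to keep open while reading on. How high is the barrier for this step? What does the dispersion term do to it? What does each change of level do to it?

Convention before any energy: unless something else is named, an energy here is an electronic energy at B3LYP-D3(BJ)/def2-SVP in the gas phase, and a barrier is counted from the separated molecules.

Shifts come before the absolute values. Staying with the geometry's own level, at B3LYP-D3(BJ)/def2-SVP, in electronic energy, the D3(BJ) dispersion term lowers the barrier, counted from the separated molecules, by 2.6 kcal/mol. Next level in line: in electronic energy in the gas phase, the change from B3LYP-D3(BJ)/def2-SVP to M06-2X/def2-TZVP//B3LYP-D3(BJ)/def2-SVP raises the barrier, counted from the separated molecules, by 14.2 kcal/mol. For the remaining level, in electronic energy in the gas phase, the change from B3LYP-D3(BJ)/def2-SVP to ωB97M-V/def2-TZVP//B3LYP-D3(BJ)/def2-SVP raises the barrier, counted from the separated molecules, by 12.7 kcal/mol.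

Now the barriers themselves, in one line for later look-up: on the geometries optimised at B3LYP-D3(BJ)/def2-SVP, the saddle point's and those of the minima on both sides, the barrier in electronic energy above the separated molecules in the gas phase comes to 81.3 kcal/mol at B3LYP-D3(BJ)/def2-SVP, 83.9 kcal/mol at B3LYP/def2-SVP, 95.5 kcal/mol at M06-2X/def2-TZVP and 94.1 kcal/mol at ωB97M-V/def2-TZVP.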